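Look at the groups around the reacting atoms in this reaction: `O=[N+]([O-])c1ccc([C:6](=[O:9])[SiH3:3])cc1>>O=[N+]([O-])c1ccc([C:6][O:9][SiH3:3])cc1`. The step drawn here, read from left to right, is a 1,2-shift of silicon from carbon to oxygen in an acylsilane.

What do you see on the left? C6 is a carbonyl carbon: it has a double bond to O9, a single bond to the silicon Si3 and a single bond to a benzene ring. Si3 carries three hydrogens besides C6, and you can call that unit a silyl group. The ring has a nitro group on the carbon opposite the one bonded to C6, with a positive formal charge on its nitrogen and a negative one on one of its oxygens. And O9? On the left its one neighbour is C6, and it carries no formal charge.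

Now the right-hand side. What is new there, and what is gone? The Si3-O9 bond forms, and Si3-C6 breaks. C6-O9 drops to a single bond. O9 has two neighbours on this side, C6 and Si3. C6 has two bonds as drawn, to O9 and to the ring, and it carries no formal charge. What molecule is that? It is a carbene, with a silyloxy group and the nitrophenyl ring on the same carbon.

The comparison is of electronic energies in the gas phase; only the level of the energy changes: the geometries are those of B3LYP-D3(BJ)/def2-SVP; reaction energies are differences between the reactant and the product, each at its lowest located minimum. The reaction energy of this step is 31.2 kcal/mol at B3LYP/def2-SVP, 32.9 kcal/mol at B3LYP-D3(BJ)/def2-SVP; that is a shift of +1.7 kcal/mol. Within the class, over 105 counted steps, shifts run from +0.9 kcal/mol to +2.8 kcal/mol in eight cases of ten, with a median of +1.8 kcal/mol; this step is among those counted and lies inside that span. As to a further step of the class, the reaction energy at B3LYP-D3(BJ)/def2-SVP is estimated as the one at B3LYP/def2-SVP plus 1.8 kcal/mol, give or take 1.0 kcal/mol (how far the span above reaches from its median); it is the shift's spread that the margin measures: how near either level comes to the true value is another matter. Worked on this step, 31.2 kcal/mol plus 1.8 kcal/mol makes 33.0 kcal/mol; the calculation at B3LYP-D3(BJ)/def2-SVP has 32.9 kcal/mol; the difference, 0.1 kcal/mol, is inside the margin.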